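Student: What happens, bond by bond, when `CC(C)N(C)NO` throws out methane, and how high is the hill?

Start with the drawing, `C[N:9]([NH:8]O)[CH:6](C)[CH3:3]`. N8 carries a hydroxy group and the hydrogen H8. Its neighbour N9 carries a methyl group and the carbon C6. C6 in turn holds two methyl groups, and one of them is C3. On the product side stand `C[CH-:6]/[N+:9](C)=[N:8]\O` and methane, `[CH4:3]`. To get there, C6-C3 breaks, N8-H8 breaks, and C3-H8 forms. In the drawn product C6 has a formal negative charge, N9 a formal positive one, and N9 is drawn with a double bond to N8.

Before any number, here is how a forecaster who saw only these structures went about it. The forecaster reasoned that the hydrogen would have to travel a bent route from nitrogen to carbon within a small cycle of atoms. The forecaster argued that cutting a plain carbon-carbon bond should be costly, and that the electrons left on C6 would find a poor home in a charge-separated product. From these costs it expected a very tall barrier. The forecaster inferred that the step should be strongly uphill, so the transition state was expected to be late. The forecaster pictured the loosening of C6-C3 as the driving event, and it reasoned that the departing methyl group would pull H8 off N8 only once it had largely come away. The forecaster thought that C6-C3 would therefore change before C3-H8. Staggered though the motions were expected to be, the forecaster assumed a single saddle with no intermediate, a path in one stage.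

Now walk the path. Two conventions come along. For the energies, what follows is electronic energy at B3LYP-D3(BJ)/def2-SVP in the gas phase wherever nothing else is named, with each barrier counted from the minimum at the reactant end of the path. For the bonds, the bond orders are of Wiberg's kind, in the IAO basis.

Look at the start of the stretch, and there at the methyl carbon between C6 and H8: 1% into the stretch of the path in which the bonds change, the electronic energy at B3LYP-D3(BJ)/def2-SVP in the gas phase stands at 27.6 kcal/mol above the minimum at the reactant end of the path; C3-H8 is 2.01 Å long (bond order 0.03), C6-C3 is 1.91 Å long (0.90), N8-H8 is 1.02 Å long (0.87).

Next, where does the top of the hill stand? In the calculation, the transition state comes at 59% of the stretch of the path in which the bonds change. The climb to it comes out as a 68.8 kcal/mol barrier in electronic energy above the minimum at the reactant end of the path at B3LYP-D3(BJ)/def2-SVP in the gas phase. A second level on the same geometries gives a 74.3 kcal/mol barrier in electronic energy above the minimum at the reactant end of the path at ωB97M-V/def2-TZVP//B3LYP-D3(BJ)/def2-SVP in the gas phase. On the height, the blind forecast of 70.0 kcal/mol for the barrier in electronic energy above the minimum at the reactant end of the path at B3LYP-D3(BJ)/def2-SVP in the gas phase lies 1.2 kcal/mol over the calculated value and counts as a hit. As to the place of the saddle point, the blind forecast that the transition state would be late does not hold: judged by how far the bond changes have come, the transition state is central.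

How do the three bonds stand relative to one another? For the carbon-carbon bond, C6-C3 reaches half of its change at 52% of the stretch of the path in which the bonds change. For the new bond to hydrogen, C3-H8 reaches half of its change at 60% of that stretch. The blind forecast that C6-C3 would change before C3-H8 along the path has the numbers leaning in its favour: they put C6-C3 ahead, though not by enough on every measure for a firm call.

Beyond the top, watch the same three distances again, now with the hydrogen on its way to its new partner: 75% into the stretch of the path in which the bonds change, the electronic energy at B3LYP-D3(BJ)/def2-SVP in the gas phase stands at 56.1 kcal/mol above the minimum at the reactant end of the path; C3-H8 is 1.12 Å long (bond order 0.83), C6-C3 is 2.55 Å long (0.08), N8-H8 is 1.64 Å long (0.14).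

What remains is the overall form of the path: the blind forecast that the path would run in one stage holds: along the path the bonds change in one stage.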